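`[H]/N=C\[C:4]12N[C:3]1(C)[CH:8]=[CH:5]2`

A: Start with the bonds. C4-C3 breaks; it is the bond shared by the two small rings of `[H]/N=C\[C:4]12N[C:3]1(C)[CH:8]=[CH:5]2`. Nothing new forms. C4-C5 rises to a double bond, C5-C8 drops to a single bond, and C3-C8 rises to a double bond.

B: So the nitrogen stays attached to both C3 and C4 throughout?

A: Yes. It bridges them in the three-membered ring, and it still joins them in the five-membered ring of `[H]/N=C\[c:4]1[nH][c:3](C)[cH:8][cH:5]1`. The four-membered ring holds C4, C3, C8 and C5. Once the shared bond is gone, those four carbons and the nitrogen make up one ring.

B: And the substituents?

A: Untouched. The methyl group remains on C3 and the imine side chain remains on C4.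

B: One bond breaks and three change order in the same step. How high is the saddle point for that, and how does the number depend on the level chosen?

A: The convention comes before any number: energies are given in electronic energy at B3LYP-D3(BJ)/def2-SVP in the gas phase, unless something else is named, and a barrier is counted from the minimum at the reactant end of the path. The saddle point and the minima on both sides were optimised there, and every other level is a single point on those structures.

B: Then give me the barrier at the level of the geometries.

A: The calculation finds a barrier in electronic energy above the minimum at the reactant end of the path at B3LYP-D3(BJ)/def2-SVP in the gas phase that comes to 22.2 kcal/mol.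

B: What lies at the other end of the path?

A: The ring opening comes with a -83.0 kcal/mol reaction energy in electronic energy between the minima at the two ends of the path at B3LYP-D3(BJ)/def2-SVP in the gas phase.

B: Now the other levels, one after another. What does the next one give?

A: The single points yield a barrier in electronic energy above the minimum at the reactant end of the path at M06-2X/def2-TZVP//B3LYP-D3(BJ)/def2-SVP in the gas phase that comes to 27.5 kcal/mol. As for the shift, going from B3LYP-D3(BJ)/def2-SVP to M06-2X/def2-TZVP//B3LYP-D3(BJ)/def2-SVP, in electronic energy in the gas phase, raises the barrier, counted from the minimum at the reactant end of the path, by 5.3 kcal/mol. The product side there shows a -76.3 kcal/mol reaction energy in electronic energy between the minima at the two ends of the path at M06-2X/def2-TZVP//B3LYP-D3(BJ)/def2-SVP in the gas phase.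

B: And the remaining level?

A: For the same step it has a barrier in electronic energy above the minimum at the reactant end of the path at ωB97M-V/def2-TZVP//B3LYP-D3(BJ)/def2-SVP in the gas phase that comes to 26.3 kcal/mol, along with a -75.3 kcal/mol reaction energy in electronic energy between the minima at the two ends of the path at ωB97M-V/def2-TZVP//B3LYP-D3(BJ)/def2-SVP in the gas phase.

B: What is its shift against the level of the geometries?

A: Here, going from B3LYP-D3(BJ)/def2-SVP to ωB97M-V/def2-TZVP//B3LYP-D3(BJ)/def2-SVP, in electronic energy in the gas phase, raises the barrier, counted from the minimum at the reactant end of the path, by 4.2 kcal/mol.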